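Student: What does this step do at its atoms, and how far apart do its barriers lie in two kinds of calculation?

Tutor: Take the drawing, `CC(C)(C)[C:9]#[N+:2][CH-:3][CH:7]=[C:6](C)[CH3:1]>>CC(C)(C)/[CH:9]=[N:2]/[CH:3]=[CH:7]\[C:6](C)=[CH2:1]`, and read what sits on the reacting atoms. C9 is the nitrile carbon: it bears a tert-butyl group and a triple bond to N2, which carries the formal plus charge. C1 is the carbon of a methyl group on C6, and H1 is one of its three hydrogens. C6 bears a second methyl group and a double bond to C7. C3, with one hydrogen and the formal minus charge, links N2 to C7. The step drawn here, read from left to right, is a [1,6] shift of hydrogen from a methyl group, cis to the dipole on the far carbon of the vinyl group, to the nitrile carbon of a C-vinyl nitrile ylide, giving a 2-azatriene. H1 is the atom that travels: the H1-C1 bond breaks and the H1-C9 bond forms. Along the chain between those two carbons, the drawn bonds change as well. C1-C6 rises to a double bond, C6-C7 drops to a single bond, and C7-C3 rises to a double bond. In the product both formal charges are gone, C9 bears the former H1 beside the tert-butyl group and is doubly bonded to N2, and C1 is a methylene end.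

Geometries from B3LYP-D3(BJ)/def2-SVP; on them electronic energies in the gas phase, barriers from the reactant at its lowest located minimum. 13.0 kcal/mol at B3LYP-D3(BJ)/def2-SVP, 14.6 kcal/mol at B3LYP-D3(BJ)/def2-TZVP: this step's barrier moves by +1.6 kcal/mol between the two. Computed alike, 166 steps of its class show a median move of +1.4 kcal/mol; between +1.1 kcal/mol and +1.7 kcal/mol fall eight of ten moves: this step lies inside that span. The class's median added to the barrier at B3LYP-D3(BJ)/def2-SVP estimates the barrier at B3LYP-D3(BJ)/def2-TZVP for a next step computed alike, 0.3 kcal/mol being the allowance: for eight of ten or more of the counted steps the allowance was enough. By themselves this step's two barriers differ by 1.6 kcal/mol; the sum comes to 14.4 kcal/mol with the median, 0.2 kcal/mol away: within the allowance. This step is one of the 166 steps counted.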